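Which bonds change in the step `C[C@@:6]1(C2CC2)[O:1][O:9][O:2][CH2:7]1>>[O:2]=[CH2:7].C/[C:6](C1CC1)=[O+:1]\[O-:9]`, and what sits at the reacting atoms?

The step drawn here, read from left to right, is a cycloreversion of a primary ozonide to a carbonyl oxide and a carbonyl compound.

Two bonds have to break, C6-C7 and O9-O2, and none has to be made between atoms not already joined. The reactant is a five-membered ring of C6, O1, O9, O2 and C7, with its three oxygens in an unbroken chain between the two carbons. C6 is a stereocentre bearing a methyl group and a cyclopropyl group; C7 is a methylene carbon. O2-C7 rises to a double bond, which gives formaldehyde. C6-O1 rises to a double bond in the carbonyl oxide, where C6 has three neighbours: O1, the methyl carbon and a cyclopropyl carbon. In that product, O1 carries a formal positive charge, and O9, bonded to O1 alone, carries a formal negative charge.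

Barriers are heights above the reactant at its lowest located minimum; one level serves throughout, B3LYP-D3(BJ)/def2-SVP, and the energies are electronic; no structure was relaxed in a solvent model: each such model acts on the gas-phase geometries as they are.

This step's barrier is 15.5 kcal/mol in the gas phase and 12.2 kcal/mol in a conductor-like polarizable continuum model of acetonitrile: a change of -3.3 kcal/mol.

Across the 32 steps counted in this class, the shifts centre on a median of -3.1 kcal/mol, with eight of ten inside -3.6 kcal/mol to -2.4 kcal/mol; this step belongs to those counted and lies within that span.

Should a further step of the class come up, its barrier in the gas phase less 3.1 kcal/mol stands for the one in the conductor-like model of acetonitrile; the margin that goes with the estimate is 0.7 kcal/mol, the span's greatest distance from the median; the margin speaks of the shift alone and leaves open whether the continuum model is right.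

Worked through for this step, 15.5 kcal/mol less 3.1 kcal/mol equals 12.4 kcal/mol; in the conductor-like model of acetonitrile the calculation finds 12.2 kcal/mol, a distance of 0.2 kcal/mol, inside the margin; without the 3.1 kcal/mol of the rule the gap is 3.3 kcal/mol.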